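A: On seeing the structures, the forecaster thought of a four-centre reorganisation forced into a single event. The reactant is `C/[C:3](C[C:1](=O)[NH:8]N)=[N:7]/O` and the product is `CC1(N(O)NN)CC1=O`.

B: Read the drawing for me, atom by atom.

A: C1 is the acyl carbon, and it carries N8 of the hydrazide. C3 is the oxime carbon, double-bonded to N7, which bears the hydroxyl group. One methylene carbon links C1 and C3. In the product C1-C3 forms, and a three-membered ring closes around the carbonyl carbon. N8-C1 breaks. N8-N7 forms, which leaves a chain of three nitrogens. C3-N7 drops to a single bond.

B: Four reacting atoms in a ring, then. What did the forecaster make of the cost?

A: The forecaster reasoned that a shift of nitrogen from carbon to nitrogen coupled to ring closure would be very costly. It reasoned that the reactant would give up the stabilisation of its amide and its oxime double bond. It expected the small ring and the new nitrogen-nitrogen bond to repay none of that. The barrier should therefore lie above ordinary pericyclic values, in the forecaster's view.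

B: And the place of the transition state?

A: The forecaster argued that an energetically demanding step should have a product-like saddle point. It pictured the carbon-carbon contact as advanced yet still longer than in the finished ring. It expected the acyl carbon-nitrogen bond to be stretched beyond an amide length, with N8 partway across.

B: Now the geometry from the calculation.

A: The saddle point shows lengths of 1.70 Å for C1-C3 and 1.77 Å for N8-N7 and 1.56 Å for N8-C1 at the transition state. For reference, the calculation gives an N8-C1 distance of 1.37 Å at the reactant end of the path. The closed ring has a C1-C3 distance of 1.49 Å at the product end of the path.

B: How far along are the bonds by bond order?

A: A convention comes in here: by bond order is meant the Wiberg bond order in the IAO basis, by charge the IAO charge, at B3LYP-D3(BJ)/def2-SVP. At the saddle point, C1-C3 has covered 64% of the way to its product bond order at the transition state, and N8-N7 has covered 64% of the way to its product bond order. For the departing bond, N8-C1 has covered 38% of the way to its product bond order. Averaged, the three forming and breaking bonds have made 55% of their change in bond order on average.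

B: Does the path have any pause in it?

A: The calculation finds that the path runs in one stage, and the saddle point has a single imaginary frequency of 454i cm-1. Within that mode, N8-N7 makes up 65% of the stretching of the three forming and breaking bonds in the imaginary mode.

B: Then the energies. State the convention.

A: Here energies are given in electronic energy at M06-2X/def2-TZVP//B3LYP-D3(BJ)/def2-SVP in the gas phase, unless something else is named, and a barrier is counted from the minimum at the reactant end of the path. The calculation gives a barrier of 100.0 kcal/mol in electronic energy above the minimum at the reactant end of the path at M06-2X/def2-TZVP//B3LYP-D3(BJ)/def2-SVP in the gas phase. It also gives a reaction energy of 72.2 kcal/mol in electronic energy between the minima at the two ends of the path at M06-2X/def2-TZVP//B3LYP-D3(BJ)/def2-SVP in the gas phase.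

B: Go through the verdicts, item by item.

A: On the barrier: the blind forecast of 62.0 kcal/mol for the barrier in electronic energy above the minimum at the reactant end of the path at M06-2X/def2-TZVP//B3LYP-D3(BJ)/def2-SVP in the gas phase came out 38.0 kcal/mol too low. On the character of the saddle point: the blind forecast that the transition state would be late does not hold: the transition state is central.

B: And the two lengths?

A: On the ring-closing bond: the blind forecast of 2.00 Å for C1-C3 at the transition state came out 0.30 Å too long. On the acyl bond to nitrogen: the forecast of 1.85 Å for N8-C1 came out 0.29 Å too long.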